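A: The forecaster thought at once of a four-centre rearrangement. It pictured four atoms that would have to reorganise in one small cyclic transition state.

B: Let me read the structures myself. The reactant is `C[C:2](=O)[CH2:1]CC(O)[CH:4]=[O:7]`, the product `C[C:2](=O)[O:7][CH:4]1C(O)C[CH2:1]1`. C1 is the methylene carbon next to the ketone carbon C2, and C4 with O7 is the aldehyde group.

A: Yes. C1-C4 forms and C2-O7 forms, while C1-C2 breaks. In the drawn product C4-O7 drops to a single bond. The acetyl group sits on O7 as an ester, and C1 and C4 belong to a four-membered carbon ring.

B: What did the forecaster make of the barrier?

A: The forecaster reasoned that this would be no easy polar addition. It reasoned that C2 would have to give up a carbon and take on an oxygen at once. The forecaster judged that a saturated migrating carbon could not use its orbitals efficiently in such an arrangement. It expected the cost of the small carbon ring to be felt at the transition state as well. The forecaster thought that help from the neighbouring hydroxyl group and from the acetyl carbonyl would be small against that cost.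

B: And the look of the transition state?

A: The forecaster argued that the strong ester bond and the cost of the new ring would roughly cancel, so that the product should lie somewhat above the reactant. It inferred that the transition state would therefore be late. It expected C1-C2 to be substantially stretched and C2-O7 to be fairly well formed.

B: Then the geometry of the saddle point.

A: The reacting atoms form a ring of four there, and the calculation gives C1-C4 at 2.03 Å and C2-O7 at 1.81 Å and C1-C2 at 2.15 Å at the transition state.

B: Lengths alone do not tell me what share of each change is made. Which measure do you use?

A: A word on terms: by bond order is meant the Wiberg bond order in the IAO basis, by charge the IAO charge, at B3LYP-D3(BJ)/def2-SVP on the data set's geometries. With that measure the calculation gives a C1-C2 bond order of 0.33 at the transition state and a C4-O7 bond order of 1.27.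

B: And the two forming bonds?

A: On those two: the bond order of C1-C4 at the transition state, 0.43, and that of C2-O7, 0.40, are about the same.

B: How does the breaking bond stand beside them?

A: The calculation finds that at the transition state, C1-C2 is further along than C1-C4, and C1-C2 is further along than C2-O7 at the transition state. Over all three, the three forming and breaking bonds have made 49% of their change in bond order on average at the transition state.

B: How is charge spread over C2 and O7?

A: The calculation puts 0.48 e on C2 and -0.48 e on O7.

B: Now the energies. Under which convention?

A: For the convention: what follows is electronic energy at B3LYP-D3/TZVP in the gas phase wherever nothing else is named, with each barrier counted from the reactant as the data set optimised it on its own. The energies are the RGD1 data set's own, at B3LYP-D3/TZVP; the set assigned the saddle point to this reaction with a trained classifier and reports no path followed from it at a DFT level; bond orders and charges are ours, at B3LYP-D3(BJ)/def2-SVP on the data set's geometries.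

B: How high is the barrier?

A: The calculation gives a barrier in electronic energy at B3LYP-D3/TZVP in the gas phase (above the reactant as the data set optimised it on its own) that comes to 80.5 kcal/mol.

B: And the balance between the two sides?

A: The calculation gives a 2.1 kcal/mol reaction energy in electronic energy at B3LYP-D3/TZVP in the gas phase (between the molecules of the two sides, each as the data set optimised it on its own).

B: The way back?

A: For the back reaction the calculation gives a reverse barrier of 78.4 kcal/mol in electronic energy at B3LYP-D3/TZVP in the gas phase (above the product as the data set optimised it on its own).

B: Take the verdicts one at a time. The barrier to begin with.

A: On the barrier: the blind forecast of 62.0 kcal/mol for the barrier in electronic energy at B3LYP-D3/TZVP in the gas phase (above the reactant as the data set optimised it on its own) was 18.5 kcal/mol too low.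

B: The place of the transition state?

A: On that point: the blind forecast that the transition state would be late does not hold: the transition state is central.

B: The bond to oxygen?

A: On the acyl carbon and the aldehyde oxygen: the blind forecast of 1.95 Å for C2-O7 at the transition state was 0.14 Å too long, which counts as a hit.

B: And the breaking bond?

A: On the breaking carbon-carbon bond: the forecast of 2.20 Å for C1-C2 was 0.05 Å too long, which counts as a hit.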